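`CO[C:6](C)=[C:2]=O.FC(F)C[CH:3]=[O:9]`

In the ketene, C6 carries a methoxy group and a methyl group and is doubly bonded to C2, which bears a terminal oxygen. In the aldehyde, C3 is doubly bonded to O9 and holds one hydrogen and a methylene group, and that methylene group leads on to a difluoromethyl end. The reaction as drawn is `CO[C:6](C)=[C:2]=O.FC(F)C[CH:3]=[O:9]>>CO[C@@:6]1(C)[C:2](=O)[O:9][C@@H:3]1CC(F)F`. The step drawn here, read from left to right, is a [2+2] cycloaddition of a ketene with a carbonyl compound to a beta-lactone. C6-C3 and C2-O9 are the two new bonds. C6-C2 drops to a single bond, and C3-O9 drops to a single bond. The product holds a four-membered lactone ring.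

The forecaster reasoned that the methoxy group on C6 would raise the energy of attack by a weak nucleophile like the aldehyde oxygen. It reasoned that the difluoroethyl group would make C3 a better acceptor and would partly compensate. The forecaster expected the quaternary centre at C6 to add to the cost of the step. For the energy of reaction, the forecaster reasoned that trading two pi bonds for two sigma bonds should release much energy. It thought that the four-membered ring and the neighbouring groups would spend part of that gain, so that the step should end moderately downhill.

For the numbers that follow, the level is ωB97M-V/def2-TZVP//B3LYP-D3(BJ)/def2-SVP in the gas phase and the energies are given in electronic energy, unless something else is named; a barrier is counted from the separated molecules. For the step as drawn, the calculation finds a barrier of 15.1 kcal/mol in electronic energy above the separated molecules at ωB97M-V/def2-TZVP//B3LYP-D3(BJ)/def2-SVP in the gas phase. The blind forecast of 30.0 kcal/mol for the barrier in electronic energy above the separated molecules at ωB97M-V/def2-TZVP//B3LYP-D3(BJ)/def2-SVP in the gas phase lies 14.9 kcal/mol over the calculated value.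

The same saddle point can be quoted in other kinds of energy. The zero-point correction brings a barrier of 17.0 kcal/mol in electronic energy with zero-point energy above the separated molecules at ωB97M-V/def2-TZVP//B3LYP-D3(BJ)/def2-SVP in the gas phase. The thermal correction then gives a barrier of 16.1 kcal/mol in enthalpy above the separated molecules at ωB97M-V/def2-TZVP//B3LYP-D3(BJ)/def2-SVP in the gas phase.

The free energy of activation is the difference in Gibbs free energy between the saddle point and the starting state at a chosen standard state, the quantity that enters the rate constant of transition state theory. Its harmonic form comes to a barrier of 30.8 kcal/mol in free energy (harmonic, 1 atm) above the separated molecules at ωB97M-V/def2-TZVP//B3LYP-D3(BJ)/def2-SVP in the gas phase. A different treatment of the low modes gives a barrier of 31.3 kcal/mol in free energy (low modes after Grimme, 1 atm) above the separated molecules at ωB97M-V/def2-TZVP//B3LYP-D3(BJ)/def2-SVP in the gas phase. A change of standard state gives a barrier of 29.0 kcal/mol in free energy (harmonic, 1 M) above the separated molecules at ωB97M-V/def2-TZVP//B3LYP-D3(BJ)/def2-SVP in the gas phase and, with the low modes treated as before, a barrier of 29.5 kcal/mol in free energy (low modes after Grimme, 1 M) above the separated molecules at ωB97M-V/def2-TZVP//B3LYP-D3(BJ)/def2-SVP in the gas phase.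

The step leads to the lactone. The geometry level assigns a reaction energy of -36.1 kcal/mol in electronic energy between the minima at the two ends of the path at B3LYP-D3(BJ)/def2-SVP in the gas phase. The refined energies give a reaction energy of -39.9 kcal/mol in electronic energy between the minima at the two ends of the path at ωB97M-V/def2-TZVP//B3LYP-D3(BJ)/def2-SVP in the gas phase. The remaining figure for the step is a reaction energy of -44.1 kcal/mol in electronic energy between the separate, relaxed molecules of the two sides at ωB97M-V/def2-TZVP//B3LYP-D3(BJ)/def2-SVP in the gas phase. The blind forecast of -22.0 kcal/mol for the reaction energy in electronic energy between the separate, relaxed molecules of the two sides at ωB97M-V/def2-TZVP//B3LYP-D3(BJ)/def2-SVP in the gas phase lies 22.1 kcal/mol over the calculated value.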